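`Cl[C:5]#[N+:9][O-:1].CC(C)(C)C(=O)[CH:2]=[CH2:4]`

You have two bonds to make here, C5-C4 and O1-C2, and this is the reaction that makes them: `Cl[C:5]#[N+:9][O-:1].CC(C)(C)C(=O)[CH:2]=[CH2:4]>>CC(C)(C)C(=O)[C@@H:2]1[O:1][N:9]=[C:5](Cl)[CH2:4]1`. The step drawn here, read from left to right, is a 1,3-dipolar cycloaddition of a nitrile oxide to an alkene. What are you looking at on the left? The nitrile oxide `[O-:1][N+:9]#[C:5]Cl` is a chain of O1, N9 and C5, with a formal minus charge on O1, a formal plus charge on N9, a triple bond from N9 to C5, and a chlorine on C5. The other molecule, `[CH2:4]=[CH:2]C(=O)C(C)(C)C`, is a ketone with a vinyl group on one side of its carbonyl carbon and a carbon carrying three methyl groups on the other. Its double bond runs between C2 and C4: C4 is the methylene end, with two hydrogens, and C2 has one hydrogen and the carbonyl carbon. And on the right? You find one neutral molecule, `CC(C)(C)C(=O)[C@H:2]1[CH2:4][C:5](Cl)=[N:9][O:1]1`. C5-C4 joins the carbon bearing chlorine to the methylene end, and O1-C2 joins the oxygen to the carbon bearing the carbonyl group, which closes a ring of five atoms. What is gone? C4-C2 drops to a single bond, and C5-N9, triple on the left, is a double bond on the right. C2 is now a stereocentre, drawn with one configuration.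

Both levels are run on one set of geometries, from B3LYP-D3(BJ)/def2-SVP; the comparison is of electronic energies in the gas phase; reaction energies are differences between the separate, relaxed molecules of the two sides. This step's reaction energy reads -53.4 kcal/mol at B3LYP-D3(BJ)/def2-SVP and -60.3 kcal/mol at ωB97M-V/def2-TZVP: the reaction energy shifts by -6.9 kcal/mol. For this class (1,539 counted steps), the median shift is -7.2 kcal/mol, with eight of ten between -9.6 kcal/mol and -5.8 kcal/mol; this step, one of those counted, lies inside that span. For a further step in this class, take 7.2 kcal/mol off the value at B3LYP-D3(BJ)/def2-SVP, and the result estimates that step's reaction energy at ωB97M-V/def2-TZVP, give or take 2.4 kcal/mol, that span's farthest reach from its median; that margin is on the change of level alone. Applied to this step, the rule turns -53.4 kcal/mol into -60.6 kcal/mol (less 7.2 kcal/mol); at ωB97M-V/def2-TZVP the calculation gives -60.3 kcal/mol, a gap of 0.3 kcal/mol, inside the margin.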